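`CC(C)O[C:1]([N-:4][N+:3]#[C:7]C)=[O:5]`

A methyl group sits on C7 and an isopropoxy group, bound through its oxygen, sits on C1 in the step as drawn: `CC(C)O[C:1]([N-:4][N+:3]#[C:7]C)=[O:5]>>CC(C)O[c:1]1[n:4][n:3][c:7](C)[o:5]1`. As drawn, from left to right, this step is a ring closure of an N-acyl nitrile imine to a 1,3,4-oxadiazole.

In the reactant, `C[C:7]#[N+:3][N-:4][C:1](=[O:5])OC(C)C`, C1 is a carbonyl carbon: it carries O5 through a double bond, the isopropoxy oxygen through a single bond, and N4 as its third neighbour. N4 bears a formal negative charge and has two neighbours, C1 and N3. N3 bears a formal positive charge and is joined to C7 by a triple bond. C7 has two neighbours, N3 and the carbon of its methyl group. The molecule as a whole is neutral. Read along the backbone, the reacting atoms form an open chain running O5, C1, N4, N3, C7, and its two ends, O5 and C7, are unbonded in the reactant. The isopropoxy group and the methyl group are attached to this chain and take no part in the bond changes as drawn, and the two nitrogens stay joined throughout.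

The one new bond is C7-O5, which joins the two ends of the chain. C1-O5 drops to a single bond. N4-C1 rises to a double bond. C7-N3, a triple bond in the reactant, drops to a double bond. Nothing leaves and nothing breaks as drawn, and the formal charges on N3 and N4 are gone. The product, `C[c:7]1[n:3][n:4][c:1](OC(C)C)[o:5]1`, holds a five-membered ring of two carbons, two nitrogens and one oxygen: C1 now bears the isopropoxy group, N4 and O5, and C7 bears the methyl group, N3 and O5.

Electronic energies in the gas phase, barriers from the reactant at its lowest located minimum; both levels on geometries from B3LYP-D3(BJ)/def2-SVP. From B3LYP-D3(BJ)/def2-SVP to ωB97M-V/def2-TZVP this step's barrier goes from 12.0 kcal/mol to 9.3 kcal/mol: by -2.7 kcal/mol. For that change the class's median is -1.6 kcal/mol over 97 steps computed alike; eight of ten lie between -2.3 kcal/mol and -1.4 kcal/mol; this step lies under the lower end of that span. What to allow for on a next step of this class computed alike: 0.7 kcal/mol around the barrier at B3LYP-D3(BJ)/def2-SVP with the class's median added, as in eight of ten or more of these steps. For this step the sum did not come within the allowance: 10.4 kcal/mol, 1.1 kcal/mol from its barrier at ωB97M-V/def2-TZVP; without the median added the miss is 2.7 kcal/mol; this step is one of the 97 steps counted.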